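`[CH2:7]=[CH:5]COc1ccc2[C@@]3(C[C@@H]4[C@@]([C@@H](O)CC4)(CC3)C)OC(=O)c2[c:3]1`

Which bonds have to be made and broken at C3, C5 and C7? Read them off the reaction as drawn: `[CH2:7]=[CH:5]COc1ccc2[C@@]3(C[C@@H]4[C@@]([C@@H](O)CC4)(CC3)C)OC(=O)c2[c:3]1>>c1c2[c:3]([C@H:5](CO2)[CH2:7])c2C(O[C@@]3(CC[C@@]4([C@H](CC[C@@H]4C3)O)C)c2c1)=O`. One bond forms, C5-C3, and no bond is drawn as breaking. C7-C5 becomes a single bond. What happens here is a closure of a five-membered ring by an aryl radical on an allyl group.

What sits on these atoms? C3 is a carbon of the benzene ring, drawn with an open valence. One of its ring neighbours bears the ether oxygen, and the other bears the carbonyl carbon of the ring ester group. C5 is the inner carbon of the allyl group, joined to the methylene next to that ether oxygen, and C7 is the terminal methylene. In the product, C7 carries the open valence.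

Now you have something to ask of the transition state. How far apart are C5 and C3 there, and how long is C7-C5? The computed structure shows a C5-C3 separation of 2.35 Å at the saddle point, with C7-C5 of length 1.34 Å at the saddle point. Beside these, set a C7-C5 distance of 1.32 Å at the reactant end of the path and a C7-C5 distance of 1.49 Å in the path's last minimum. The new ring has C5-C3 at 1.52 Å in the path's last minimum.

How large is the barrier, and where does the step finish? Now the energies: the measure is gas-phase electronic energy, from the starting minimum. Behind the geometries and energies stands a neural network potential, OrbMol v2. The computation yields a barrier of 1.8 kcal/mol. For the whole step, you have a reaction energy of -35.4 kcal/mol, from start to end of the path. The path began from a single initial conformer. The potential imitates ωB97M-V with def2-TZVPD.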